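`COC(=O)[C:3]#[N+:5][N-:6]C.COC(=O)OC[C:4]#[CH:2]`

Take C3-C4 and N6-C2, the two bonds to be made in `COC(=O)[C:3]#[N+:5][N-:6]C.COC(=O)OC[C:4]#[CH:2]>>COC(=O)OC[c:4]1[c:3](C(=O)OC)[n:5][n:6](C)[cH:2]1`. As drawn, from left to right, this step is a 1,3-dipolar cycloaddition of a nitrile imine to an alkyne.

What stands on the left? One molecule is `C[N-:6][N+:5]#[C:3]C(=O)OC`, a chain in which C3 is triply bonded to N5 and N5 is singly bonded to N6. N5 carries the formal positive charge and N6 the formal negative charge. C3 bears a methyl ester group, and N6 bears a methyl group. The other molecule is `[CH:2]#[C:4]COC(=O)OC`, with a triple bond between C4 and C2. C2 is the end of the chain and carries one hydrogen. C4 bears a methylene group, whose oxygen belongs to a methyl carbonate group.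

And on the right? You find one molecule, `COC(=O)OC[c:4]1[cH:2][n:6](C)[n:5][c:3]1C(=O)OC`, a pyrazole: a five-membered ring of three carbons and two neighbouring nitrogens, with no formal charges. Where are the new bonds? C3-C4 joins the ester-bearing carbon to the alkyne carbon on the carbonate side, and N6-C2 joins the methylated nitrogen to the hydrogen-bearing end of the alkyne. And what is gone? No bond is lost outright, but written with alternating bonds, C3-N5 is a triple bond on the left and a double bond on the right, and so is C4-C2.

All energies are electronic energies in the gas phase; both levels are run on one set of geometries, from B3LYP-D3(BJ)/def2-SVP; reaction energies are differences between the separate, relaxed molecules of the two sides. This step's reaction energy reads -115.7 kcal/mol at M06-2X/def2-TZVP and -119.6 kcal/mol at ωB97M-V/def2-TZVP; that is a shift of -3.9 kcal/mol. Over 384 counted steps of this class, the shift has a median of -4.0 kcal/mol, eight of ten from -5.1 kcal/mol to -3.1 kcal/mol; this step is among those counted and lies inside that span. On a further step of the class, its reaction energy at M06-2X/def2-TZVP less 4.0 kcal/mol stands for the one at ωB97M-V/def2-TZVP, usually to within 1.1 kcal/mol, as far as that span reaches from the median; the margin tells how well the one level can stand in for the other in this class, not how accurate either is. For this step the rule yields -115.7 kcal/mol less 4.0 kcal/mol, that is -119.7 kcal/mol; the value computed at ωB97M-V/def2-TZVP is -119.6 kcal/mol, 0.1 kcal/mol away, inside the margin.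

How often such an estimate holds was counted on some computed cases of the class; for further cases it may hold less often.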